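`[H]/[N:2]=[N+:6](/C)[CH-:8]C.[CH4:5]`

A methyl group sits on N6 and a second one on C8 in the step `[H]/[N:2]=[N+:6](/C)[CH-:8]C.[CH4:5]>>C[CH:8]([N:6](C)[NH2:2])[CH3:5]`. A carbon-carbon bond forms, a hydrogen-nitrogen bond forms, a carbon-hydrogen bond breaks and a nitrogen-nitrogen double bond becomes a single bond: this pattern the step shares with the other members of its class, steps that start from two molecules, all from a public data set, all recomputed at one level. For the class it counts which bonds change and which of them share an atom, nothing else in the molecules; no member has more than 9 non-hydrogen atoms.

What are the two molecules? The first, `[H]/[N:2]=[N+:6](/C)[CH-:8]C`, is a chain of three heavy atoms, N2, N6 and C8, with a formal positive charge on N6 and a formal negative charge on C8. N2 carries one hydrogen and a double bond to N6, and C8 carries one hydrogen. The second, `[CH4:5]`, is methane; its named atoms are C5 and H5, the two ends of one of its four carbon-hydrogen bonds.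

Which bonds change, and between which atoms? C5-H5 breaks. H5 ends on N2, where the new bond N2-H5 forms. C5, with its three other hydrogens, ends on C8, where the new bond C8-C5 forms. N6-N2 drops to a single bond. At the saddle point the reacting atoms C8, N6, N2, H5 and C5 form a ring of five atoms.

What is new in the product? In `C[CH:8]([CH3:5])[N:6](C)[NH2:2]`, C8 bears two methyl groups and one hydrogen, N2 bears two hydrogens, and the formal charges are gone.

In this class two molecules meet at the saddle point; level, geometries and harmonic frequencies: B3LYP-D3(BJ)/def2-SVP, gas phase; both barriers count from the separated molecules. The energy that vibrations keep at absolute zero, the zero-point energy, differs between starting point and saddle point: that difference is added to the electronic barrier. This step's barrier goes from 39.6 kcal/mol in electronic energy to 39.0 kcal/mol with zero-point energy: by -0.6 kcal/mol. 36 steps of the class are counted: their median correction is -1.1 kcal/mol, and four of five run from -2.0 kcal/mol to -0.4 kcal/mol; this step's correction lies inside that range. Taking 1.1 kcal/mol off the electronic barrier of each of these steps gave the one with zero-point energy to within 0.9 kcal/mol in at least four cases in five: the margin to keep. Tried on this step: 39.6 kcal/mol with 1.1 kcal/mol taken off comes to 38.5 kcal/mol; the calculation gives 39.0 kcal/mol: 0.5 kcal/mol off, inside the margin.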